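In the addition of `COC(=O)CC#[N+][S-]` to `C=Cc1ncco1`, which carbon of the vinyl group bonds to which end of the dipole, and how high is the barrier for each orientation?

The structures as drawn give the starting point. In `COC(=O)C[C:7]#[N+:1][S-:6]` the chain runs S6, N1, C7; C7 carries the methylene that bears the methyl ester, and S6 carries no substituent. In `c1coc([CH:3]=[CH2:8])n1` the vinyl group consists of C3, which bears the oxazole ring, and C8, a bare methylene end. Either way the product holds a five-membered ring with sulfur and nitrogen next to each other. One orientation puts the substituted carbon at sulfur: C7-C8 and S6-C3 form, giving `COC(=O)CC1=NS[C@H](c2ncco2)C1` by `COC(=O)C[C:7]#[N+:1][S-:6].c1coc([CH:3]=[CH2:8])n1>>COC(=O)C[C:7]1=[N:1][S:6][C@H:3](c2ncco2)[CH2:8]1`. The other puts the substituted carbon at carbon: C7-C3 and S6-C8 form, giving `COC(=O)CC1=NSC[C@H]1c1ncco1` by `COC(=O)C[C:7]#[N+:1][S-:6].c1coc([CH:3]=[CH2:8])n1>>COC(=O)C[C:7]1=[N:1][S:6][CH2:8][C@H:3]1c1ncco1`. In both, C7-N1 drops to a double bond and C3-C8 drops to a single bond.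

What would the structures alone lead one to expect? The forecaster reasoned that the sulfur end would dominate the highest occupied orbital of the dipole. It reasoned that the accepting orbital of the alkene would have its larger lobe on C8, and that S6 would attack C8 and leave C7 to bond to C3. It thought that character building up at C3 could be delocalized into the oxazole ring. The forecaster argued that the ester methylene on C7 would stand against bringing C3 up to it. The forecaster expected that the substituted carbon at carbon path would have the lower barrier, and it thought that this cost would cancel part of the orbital preference.

For what comes next, energies are given in electronic energy at ωB97M-V/def2-TZVP//B3LYP-D3(BJ)/def2-SVP in the gas phase, unless something else is named, and a barrier is counted from the separated molecules. On the order of the two barriers, the blind forecast that the substituted carbon at carbon path would have the lower barrier holds: the barrier in electronic energy above the separated molecules at ωB97M-V/def2-TZVP//B3LYP-D3(BJ)/def2-SVP in the gas phase on the substituted carbon at carbon path, 2.6 kcal/mol, is lower than that on the substituted carbon at sulfur path, 5.4 kcal/mol. The blind forecast of 1.5 kcal/mol for the gap by which the substituted carbon at carbon path would lie below the other, both barriers taken in electronic energy above the separated molecules at ωB97M-V/def2-TZVP//B3LYP-D3(BJ)/def2-SVP in the gas phase, came out 1.3 kcal/mol too small, which counts as a hit.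

The substituted carbon at carbon path is favoured over the substituted carbon at sulfur path, of the paths computed, and the barrier in electronic energy above the separated molecules at ωB97M-V/def2-TZVP//B3LYP-D3(BJ)/def2-SVP in the gas phase of the substituted carbon at carbon path lies 2.8 kcal/mol below that of the substituted carbon at sulfur path.

Now each path at its transition state. One saddle point shows lengths of 2.19 Å for C7-C8 and 2.91 Å for S6-C3 at the transition state of the substituted carbon at sulfur path. The other shows lengths of 2.27 Å for C7-C3 and 2.57 Å for S6-C8 at the transition state of the substituted carbon at carbon path. For how far these bonds have come, by bond order is meant the Wiberg bond order in the IAO basis, at B3LYP-D3(BJ)/def2-SVP. Set side by side, the mean share of their change in bond order that the two forming bonds have made at the transition state of the substituted carbon at sulfur path, 25%, is smaller than that at the transition state of the substituted carbon at carbon path, 32%. The balance between the two forming bonds comes next: the synchronicity at the transition state of the substituted carbon at sulfur path, 0.80, is smaller than that at the transition state of the substituted carbon at carbon path, 0.88. The transition state is early in both paths.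

On the product side, the reaction energy in electronic energy between the separate, relaxed molecules of the two sides at ωB97M-V/def2-TZVP//B3LYP-D3(BJ)/def2-SVP in the gas phase on the substituted carbon at sulfur path, -53.6 kcal/mol, and that on the substituted carbon at carbon path, -53.1 kcal/mol, are about the same. The method behind the geometries has its own pair of barriers: the barrier in electronic energy above the separated molecules at B3LYP-D3(BJ)/def2-SVP in the gas phase on the substituted carbon at sulfur path, -1.5 kcal/mol, and that on the substituted carbon at carbon path, -2.0 kcal/mol, are about the same.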